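Around the palladium sit a phosphine, a fused heteroaryl ring held through carbon, and the hydroxyl oxygen of a boronate. Here is the step: `[Pd+:1](<-[OH:3][B-:5]1([c:6]2ccc(F)cc2)OCCO1)(<-[P:2](C(C)(C)C)(C(C)(C)C)c1ccccc1-c1ccccc1)[c:4]1nc(n2c(nncc21)O)C(C)(C)C>>[Pd:1]([c:4]1c2cnnc(O)n2c(n1)C(C)(C)C)([c:6]1ccc(F)cc1)(<-[P:2](C(C)(C)C)(C(C)(C)C)c1c(cccc1)-c1ccccc1)<-[OH:3][B:5]1OCCO1`. The change drawn is a transmetalation from boron to palladium. Pd1 carries biphenylyl di-tert-butylphosphine through P2. C4 lies in the fused ring system, which also carries a tert-butyl group and a hydroxyl group. Behind both geometries and energies stands a neural network potential named OrbMol v2. The drawing puts a positive charge on Pd1 and a negative charge on B5, and both charges are gone in the final form. B5 holds O3, a glycol ring and the fluorophenyl group, and that aryl group is the one that travels. At the start C6 is bound to B5 and already reaches the fourth site on Pd1. Pd1-C6 forms and C6-B5 breaks. Only this step of the coupling was computed, starting from the bound boronate. The arrow from O3 to Pd1 stands in both drawings, and P2 also stays on the metal.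

The drawing leaves three things open. What pattern do the atoms on the metal take at the top? How far has the aryl group travelled by then? How far has B5 moved toward the shape of the finish?

Start with the metal. At the top the four atoms on Pd1 pair off, C6 across from P2 and O3 across from C4. At the top the angle C4-Pd1-C6 comes to 86°; it is 99° at the outset and 80° at the finish. Pd1-O3 goes from 2.11 Å at the outset to 2.15 Å at the top. Pd1-C4 stays at 1.97 Å throughout. Now the bonds that carry the aryl group across. Pd1-C6 goes from 2.34 Å at the outset to 2.14 Å at the top and to 2.03 Å at the finish. C6-B5 moves from 1.64 Å at the outset to 1.97 Å at the top. Then the boron end. B5-O3 runs from 1.55 Å through 1.45 Å at the top to 1.38 Å. The total of the angles between the oxygens at B5 reads 341° at the top, against 325° at the outset and 360° at the finish. The potential approximates ωB97M-V in def2-TZVPD. Now the energies along this path. Barriers count from the starting form, as gas-phase electronic energy. From the start the path crosses a 9.6 kcal/mol barrier. The path was followed from a single initial conformer. Counted from the start, the final form is 4.2 kcal/mol lower. That form sits behind a return barrier of 13.8 kcal/mol.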